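Which bonds have to be made and broken in `CC(C)[C:4]1=[CH:2][C@H:1](C)[O:8][C:9](=O)[CH2:5]1>>CC(C)[C:4](/[CH:2]=[CH:1]/C)=[CH2:5].O=[C:9]=[O:8]`? As drawn, from left to right, this step is a retro-hetero-Diels-Alder loss of carbon dioxide from a 3,6-dihydro-2-pyranone to a diene. Two bonds break, C5-C9 and C1-O8, and no pair of atoms that stands apart in the reactant ends up joined. What is the reactant? It is a six-membered ring of C1, C2, C4, C5, C9 and O8, with a ring double bond between C4 and C2 and an ester group in which C9 carries the carbonyl oxygen and O8 links to C1. What sits at the reacting atoms? C1 is a stereocentre carrying a methyl group and one hydrogen, C2 has one hydrogen, C4 bears an isopropyl group, and C5 has two hydrogens. What happens to the other ring bonds? C5-C4 rises to a double bond, C2-C1 rises to a double bond, and C4-C2 drops to a single bond. O8-C9 rises to a double bond, and carbon dioxide has C9 at its centre. The other product is an open-chain diene whose C2-C1 double bond is drawn with the methyl group and C4 trans. One level serves throughout, B3LYP-D3(BJ)/def2-SVP, and the energies are electronic; each barrier stands above the reactant at its lowest located minimum; a solvent model enters by single points alone, on the geometries optimised in the gas phase. In a conductor-like polarizable continuum model of acetonitrile this step's barrier is 29.7 kcal/mol; in the SMD (solvation model based on density) continuum model of acetonitrile it is 30.5 kcal/mol, a shift of +0.8 kcal/mol with the change of model. In the class as counted, 493 steps, a median shift of +0.7 kcal/mol is found, and a span of +0.3 kcal/mol to +1.1 kcal/mol for eight of ten; this step belongs to those counted and lies within that span. With a further step of the class in view, the barrier in the conductor-like model of acetonitrile plus 0.7 kcal/mol serves as the estimate of the one in the SMD model of acetonitrile; the margin that goes with the estimate is 0.4 kcal/mol, the farthest that the span runs from its median; the margin is as wide as the shift scatters in the class and says nothing of a model's accuracy; more than half of the median shift is margin here (0.4 kcal/mol of 0.7 kcal/mol): the direction carries to a further step, the size much less so. With this step's own numbers the rule reads 29.7 kcal/mol plus 0.7 kcal/mol, or 30.4 kcal/mol; computed in the SMD model of acetonitrile, the barrier is 30.5 kcal/mol, a distance of 0.1 kcal/mol, inside the margin; the barrier in the conductor-like model of acetonitrile, left as it is, lies 0.8 kcal/mol from the value computed in the SMD model of acetonitrile.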